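The forecaster could see the two drawn structures, the list of bonds that change, the level and the medium; no computed length, bond order or energy was available to it. The reactant `O=[C:9]1[NH:7][CH2:5][C@H:2]2C[N:3]12` holds a three-membered ring and a five-membered ring that share the C2-N3 bond. N3 also carries the carbonyl carbon C9, and C9 is bonded to N7, which is bonded to C5. The product `[H]/[N:7]=[CH:5]/[CH2:2]C[N:3]=[C:9]=O` is an open chain with an imine group at one terminus and an isocyanate group at the other. Between the two pictures C2-N3 breaks, C9-N7 breaks, C5-H5 breaks and C2-H5 forms. The reacting atoms form a ring of six at the saddle point.

The forecaster reasoned that the opening of both rings and the shift of H5 between neighbouring carbons would have to be paid for in one saddle point. It thought that a hydrogen migration between two carbons should be costly and poorly aligned in a rigid bicyclic frame, so that the barrier would stay high despite a large driving force. The forecaster expected the three-membered ring bond C2-N3 to be the most stretched of the breaking bonds. The urea bond C9-N7 was expected to be stretched somewhat less. The forecaster judged that partly broken ring bonds and a partly transferred hydrogen would balance, so that the transition state should be central.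

The geometry comes next. In the reactant the calculation gives a C2-N3 distance of 1.48 Å in the reactant as the data set optimised it and a C9-N7 distance of 1.38 Å. For the saddle point the calculation gives lengths of 1.47 Å for C2-H5 and 1.28 Å for C5-H5 and 1.57 Å for C9-N7 and 2.26 Å for C2-N3 at the transition state. The bond orders need a definition: charges are IAO charges and bond orders are Wiberg bond orders in the IAO basis, at B3LYP-D3(BJ)/def2-SVP on the data set's geometries. For the ring bonds the calculation gives a C2-N3 bond order of 0.25 at the transition state and a C9-N7 bond order of 0.80. On how far each has come: C2-N3 stands at 75% of its change in bond order, and C9-N7 stands at 31% of its change in bond order. For the hydrogen transfer, C5-H5 stands at 44% of its change in bond order, and C2-H5 stands at 36% of its change in bond order. Over all of them, the four forming and breaking bonds have made 46% of their change in bond order on average.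

The energies follow one convention: the level is B97-D3/def2-mSVP in the gas phase and the energies are given in enthalpy, unless something else is named; a barrier is counted from the reactant as the data set optimised it. The energies at B97-D3/def2-mSVP are those of the data set of Grambow, Pattanaik and Green; the set checked that the motion of the imaginary mode fits the bonds that change and reports no path followed down from the saddle point; bond orders, charges and any energy named at B3LYP-D3(BJ)/def2-SVP are ours, on the data set's geometries. For the forward step the calculation gives a barrier of 49.8 kcal/mol in enthalpy at B97-D3/def2-mSVP in the gas phase (above the reactant as the data set optimised it). The two sides differ by a reaction energy of -11.6 kcal/mol in enthalpy at B97-D3/def2-mSVP in the gas phase (between the two sides as the data set optimised them). The back reaction faces a reverse barrier of 61.4 kcal/mol in enthalpy at B97-D3/def2-mSVP in the gas phase (above the product as the data set optimised it).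

The verdicts are taken guess by guess. On the height: the blind forecast of 42.0 kcal/mol for the barrier in enthalpy at B97-D3/def2-mSVP in the gas phase (above the reactant as the data set optimised it) came out 7.8 kcal/mol too low. On the urea bond: the blind forecast of 1.95 Å for C9-N7 at the transition state came out 0.38 Å too long. On the three-membered ring bond: the forecast of 2.05 Å for C2-N3 came out 0.21 Å too short. On the position of the saddle point: the blind forecast that the transition state would be central holds: this is a central transition state.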